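Put yourself beside a forecaster who has only the two drawn molecules to go on. The forecaster thought at once of an acyl group handed across the cumulated system of the smaller molecule. Let us name the players before we follow that thought: partner A is `N=[C:8]=[O:2]`, which bears O2 and C8, and partner B is `N[O:7][C:9](N)=O`, which bears O7 and C9. The labelled reaction is `N[O:7][C:9](N)=O.N=[C:8]=[O:2]>>[H]/N=[C:8](/[O:2][C:9](N)=O)[O:7]N`. Read the drawing with me. O7 carries an amino group and is tied to the carbonyl carbon C9, which bears a second amino group. C8 stands between a nitrogen and O2. On the way to the product `[H]/N=[C:8](\[O:7]N)[O:2][C:9](N)=O`, O7-C8 forms, C9-O2 forms, and C9-O7 breaks. The reacting atoms O7, C8, O2 and C9 close a ring of four atoms at the transition state.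

What did the forecaster make of that ring? The forecaster reasoned that C9 would have to be bound to two oxygens at once. It reasoned that O7 would be neither free of C9 nor properly bound to C8, so the climb should exceed that of an ordinary addition to such a carbon. The forecaster judged that an electrophilic C8 and an O7 made nucleophilic by its nitrogen neighbour would soften the penalty, but it thought that they would not remove it. The forecaster assumed that the starting complex would be tied only by weak contacts, so the whole cost of deforming both molecules should be paid. For the geometry, the forecaster pictured a stretched C9-O7 and a still long O7-C8. The forecaster concluded that making and breaking would be balanced, and it thought that the saddle point should stand in the middle of the path.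

Now to the calculation, beginning with the geometry. You start with the new bond from O7 to the cumulated carbon, and the optimised saddle point has O7-C8 measuring 1.60 Å at the transition state. The forecast of 1.65 Å for O7-C8 is 0.05 Å longer than the calculated value and counts as a hit. For scale, the same contact ends as O7-C8 measuring 1.37 Å at the product end of the path.

What about the bond that has to go? It sets out as C9-O7 measuring 1.38 Å at the reactant end of the path, and at the top of the path you find C9-O7 measuring 1.76 Å at the transition state. On this length, the forecast of 1.85 Å for C9-O7 is 0.09 Å longer than the calculated value and counts as a hit. The fourth side of the ring remains, and there C9-O7 at the transition state, 1.76 Å, is shorter than C9-O2, 1.90 Å.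

Lengths are one measure; the electrons are another. A word on conventions: charges are IAO charges and bond orders are Wiberg bond orders in the IAO basis, at B3LYP-D3(BJ)/def2-SVP. How far has each bond come? O7-C8 has made 60% of its change in bond order at the transition state, and C9-O7 has made 56% of its change in bond order. For the acyl carbon and its new oxygen, C9-O2 has made 35% of its change in bond order. The calculation also supplies an overall figure: on average the three forming and breaking bonds stand at 50% of their change in bond order. That brings you to the place of the saddle point on the path. The blind forecast that the transition state would be central holds: the saddle point is central.

Which way does charge move between the two molecules? Partner A has taken up 0.19 e of charge at the transition state.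

Energies come next, and they need their frame: what follows is electronic energy at M06-2X/def2-TZVP on geometries from B3LYP-D3(BJ)/def2-SVP in the gas phase wherever nothing else is named, with each barrier counted from the complex of the two partners. What does it cost to bend each molecule into its shape in the ring? Here the electronic distortion energy of partner B at B3LYP-D3(BJ)/def2-SVP in the gas phase, 45.5 kcal/mol, is larger than that of partner A, 25.5 kcal/mol. Against these costs stands an electronic interaction energy of -27.7 kcal/mol between the two distorted partners at the transition state at B3LYP-D3(BJ)/def2-SVP in the gas phase. Now the bookkeeping. The 25.5 kcal/mol of electronic energy to distort partner A, the 45.5 kcal/mol of electronic energy to distort partner B and the electronic interaction energy of -27.7 kcal/mol between them add up to the barrier of 43.3 kcal/mol in electronic energy above the separated molecules at B3LYP-D3(BJ)/def2-SVP in the gas phase. The far end of the path lies at a reaction energy of 12.2 kcal/mol in electronic energy between the minima at the two ends of the path at M06-2X/def2-TZVP//B3LYP-D3(BJ)/def2-SVP in the gas phase.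

And how high is the climb from the complex itself? The computed profile shows a 58.1 kcal/mol barrier in electronic energy above the complex of the two partners at M06-2X/def2-TZVP//B3LYP-D3(BJ)/def2-SVP in the gas phase. Set against that figure, the blind forecast of 42.0 kcal/mol for the barrier in electronic energy above the complex of the two partners at M06-2X/def2-TZVP//B3LYP-D3(BJ)/def2-SVP in the gas phase lies 16.1 kcal/mol under the calculated value.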